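`C[N+:1](=[CH2:5])[N-:3]C(=O)C(F)(F)F.c1cc(C[C:4]#[CH:2])co1>>C[N:1]1[CH2:5][C:4](Cc2ccoc2)=[CH:2][N:3]1C(=O)C(F)(F)F`

`C[N+:1](=[CH2:5])[N-:3]C(=O)C(F)(F)F.FC(F)(F)OC[C:4]#[CH:2]>>C[N:1]1[CH2:5][C:4](COC(F)(F)F)=[CH:2][N:3]1C(=O)C(F)(F)F`

Taken from left to right as drawn, each of the two reactions is a 1,3-dipolar cycloaddition of an azomethine imine to an alkyne.

Both reactions have the same left-hand partner, an azomethine imine: N1 carries a methyl group and a formal positive charge and is doubly bonded to the methylene carbon C5, while N3, bonded to N1, carries a trifluoroacetyl group and a formal negative charge. The other molecule on the left-hand side is in each case a terminal alkyne, with C2 as its hydrogen-bearing end and C4 as its inner carbon, which is bonded to a methylene linker. The right-hand side of each reaction is one molecule with a five-membered ring. Its ring atoms are N1, C5, C4, C2 and N3, in this sequence around the ring. In both reactions C5-C4 forms and N3-C2 forms, two new bonds that the left-hand side lacks. C5-N1 drops to a single bond, and the C4-C2 triple bond becomes a double bond. The formal charges on N1 and N3 are gone on the right-hand side. The changed group is bonded to the methylene linker: a 3-furyl group in the 3-furyl member, and a trifluoromethoxy group, joined through its oxygen, in the trifluoromethoxy member. On the left-hand side the linker joins the group to the alkyne carbon C4, and on the right-hand side to the ring carbon C4. On both sides one linker carbon lies between the group and C4.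

A reaction energy is, for both members, the difference between the separate, relaxed molecules of the two sides, left-hand side subtracted from right-hand side; the same structures, those optimised in the gas phase, are used in both media; the reaction energies compared are electronic ones, from the single level B3LYP-D3(BJ)/def2-SVP; reaction energies are ranked with their signs, the more negative being the lower, and not ranked at 1.0 kcal/mol or less apart.

Taken in the gas phase, the reaction energy is -62.6 kcal/mol in the 3-furyl member's case and -64.8 kcal/mol in the trifluoromethoxy member's; the two differ by 2.2 kcal/mol, with the trifluoromethoxy member the lower.

The 3-furyl member has a reaction energy of -56.6 kcal/mol in a conductor-like polarizable continuum model of acetonitrile, the trifluoromethoxy member one of -58.8 kcal/mol: a difference of 2.2 kcal/mol, and the trifluoromethoxy member lies lower.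

Subtracting the 3-furyl member's reaction energy from the trifluoromethoxy member's gives the energy of a formal exchange: the trifluoromethoxy member's reaction forwards, the 3-furyl member's backwards.

Putting the conductor-like model of acetonitrile in place of the gas phase shifts the 3-furyl member's reaction energy by +6.0 kcal/mol and the trifluoromethoxy member's by +6.0 kcal/mol; the difference is -2.2 kcal/mol both times: unchanged to the tenth.

From 257 reactions of this class 263 pairs were formed and counted: a reaction energy shifts by 5.7 kcal/mol in the median, a difference by 0.6 kcal/mol (sizes only); eight in ten differences change by 1.3 kcal/mol at most; a lower member is named in the gas phase in 197 pairs; in the conductor-like model of acetonitrile that member stays lower in 179, gives way in none, and the call is too close in 18; this pair is one of the pairs counted for the class.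

In the case of one more pair from this class, estimate the difference in the conductor-like model of acetonitrile by the one in the gas phase; eight times out of ten the two lie within 1.3 kcal/mol; the ranking is kept in 179 of 197 ranked pairs; for a single reaction energy the median shift is 5.7 kcal/mol: at least twice a difference's 0.6 kcal/mol; agreement between the two settings is counted; the accuracy of the continuum model is a separate matter.

In this pair the difference is the same to the tenth at both settings, within the rule's 1.3 kcal/mol; the ranking is the same both times: the trifluoromethoxy member lies lower in the gas phase and in the conductor-like model of acetonitrile.

How often such an estimate holds was counted on some computed cases of the class; for further cases it may hold less often.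

B3LYP-D3(BJ)/def2-SVP puts the gas-phase reaction energies too low: on the same geometries ωB97M-V/def2-TZVP gives -59.9 kcal/mol for the 3-furyl member and -61.6 kcal/mol for the trifluoromethoxy member.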